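`O=[C:4]=[C:2](F)F.C[Si](C)(C)[C:6]#[CH:7]`

Two fluorine atoms sit on C2 and a trimethylsilyl group sits on C6, with a hydrogen on C7 and a doubly bonded oxygen on C4, in the reaction as drawn: `O=[C:4]=[C:2](F)F.C[Si](C)(C)[C:6]#[CH:7]>>C[Si](C)(C)[C:6]1=[CH:7][C:4](=O)[C:2]1(F)F`.

As drawn, from left to right, this step is a [2+2] cycloaddition of a ketene with an alkyne to a cyclobutenone.

What are the two molecules on the left? The ketene `O=[C:4]=[C:2](F)F` has C4 double-bonded both to its oxygen and to C2. The alkyne `[CH:7]#[C:6][Si](C)(C)C` has its triple bond between C6 and C7, and C7 is the terminal carbon.

What stands on the right? The cyclobutenone `C[Si](C)(C)[C:6]1=[CH:7][C:4](=O)[C:2]1(F)F` is one molecule that holds the reacting carbon atoms of both starting molecules in a four-membered ring of C2, C4, C7 and C6.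

Which bonds are new? Two bonds form: C2-C6 joins the carbon bearing the fluorine atoms to the carbon bearing silicon, and C4-C7 joins the carbonyl carbon to the carbon bearing hydrogen.

Which bonds are gone? The drawing breaks none outright: C2-C4 drops to a single bond, and C7-C6 drops to a double bond.

What do the ring atoms carry? Of the four, C7 alone has a hydrogen, and the silicon on C6 stands outside the ring.

The geometries come from B3LYP-D3(BJ)/def2-SVP and stay the same at both levels; the energies are electronic, in the gas phase; each reaction energy is taken between the separate, relaxed molecules of the two sides.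

For this step the calculation gives a reaction energy of -68.7 kcal/mol at B3LYP-D3(BJ)/def2-SVP and of -62.0 kcal/mol at B3LYP-D3(BJ)/def2-TZVP: the reaction energy shifts by +6.7 kcal/mol.

In this class, with 76 steps counted, shifts run from +5.9 kcal/mol to +8.0 kcal/mol in eight cases of ten, with a median of +7.1 kcal/mol; this step is among those counted and lies inside that span.

On a further step of the class, the estimate of the reaction energy at B3LYP-D3(BJ)/def2-TZVP is the value at B3LYP-D3(BJ)/def2-SVP plus 7.1 kcal/mol, with a margin of 1.2 kcal/mol, as far as that span reaches from the median; such a margin covers the move from one level to the other and says nothing of the error left at the second.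

For this step the rule yields -68.7 kcal/mol plus 7.1 kcal/mol, that is -61.6 kcal/mol; at B3LYP-D3(BJ)/def2-TZVP the calculation gives -62.0 kcal/mol, 0.4 kcal/mol away, inside the margin.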